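Groups, straight from the drawing: `CC(=O)[N-:2][N+:5](C)=[CH2:9].C/[CH:4]=[CH:7]/C=O>>CC(=O)[N:2]1[N:5](C)[CH2:9][C@H:4](C)[C@H:7]1C=O`. As drawn, from left to right, this step is a 1,3-dipolar cycloaddition of an azomethine imine to an alkene.

Left partner, the azomethine imine. N2, N5 and C9 make up its three-atom unit, with N5 in the middle. N2 carries the formal negative charge and an acetyl group, whose carbonyl carbon is bonded straight to N2. N5 carries the formal positive charge and a methyl group, and it is double-bonded to C9. C9 is a methylene end with two hydrogens and no other substituent.

Right partner, the alkene. C4 and C7 are its two-atom unit, and each has one hydrogen. C4 carries a methyl group. C7 carries a formyl group, which puts a carbonyl right next to a reacting carbon. Methyl and formyl are drawn trans across the double bond.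

The labels pair the ends up: the methylene end C9 meets the methyl-bearing C4, and the acylated N2 meets the formyl-bearing C7. Two bonds form, C9-C4 and N2-C7. C9-N5 drops to a single bond, and C4-C7 drops to a single bond. Neither carbonyl group is among the bonds that change.

New in the product `CC(=O)[N:2]1[C@H:7](C=O)[C@@H:4](C)[CH2:9][N:5]1C` is a five-membered ring of N2, N5, C9, C4 and C7. Both formal charges are gone, and C4 and C7 are now stereocentres, drawn with defined configuration. The transition state taken here is the endo one, with the formyl carbonyl s-cis to the C4-C7 double bond.

Counted from the complex of the two partners: electronic energies, gas phase, geometries from B3LYP-D3(BJ)/def2-SVP throughout. The barriers here count from the complex to which the two molecules first bind: at B3LYP-D3(BJ)/def2-SVP it lies 10.9 kcal/mol below them, and from them the barrier would read -0.1 kcal/mol, a negative number. One caution: in a basis of this size each partner borrows the other's basis functions once the two are close, which lowers the complex and the transition state by a few kcal/mol against the separated molecules (basis-set superposition). This step's barrier is 10.8 kcal/mol at B3LYP-D3(BJ)/def2-SVP and 13.9 kcal/mol at ωB97M-V/def2-TZVP: it moves by +3.1 kcal/mol. Over 133 steps of the class, computed alike, that change has a median of +3.7 kcal/mol; its middle eight tenths run from +2.5 kcal/mol to +4.4 kcal/mol: this step lies inside that span. Add the class's median to a barrier at B3LYP-D3(BJ)/def2-SVP: in eight of ten or more of these steps the sum lay within 1.2 kcal/mol of the barrier at ωB97M-V/def2-TZVP; on a next step of the class allow for as much. On this step itself 10.8 kcal/mol with the median added gives 14.5 kcal/mol, 0.6 kcal/mol from the 13.9 kcal/mol at ωB97M-V/def2-TZVP: within that allowance; with nothing added the two barriers lie 3.1 kcal/mol apart; this step is one of the 133 steps counted.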